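Both paths start from the same pair of molecules, the azide `CS(=O)(=O)[N:5]=[N+:9]=[N-:2]` and the acrylate `COC(=O)[CH:7]=[CH2:6]`, and both end in a five-membered ring built from all three azide nitrogens and both alkene carbons. Keep the labels straight: N5 carries the methylsulfonyl group, N9 is the middle nitrogen and N2 is the bare terminal one, while C7 carries the ester group and C6 is the methylene end. Nothing leaves; every atom of the two molecules stays in the product. In both paths C7-C6 drops to a single bond and N5-N9 drops to a single bond, as the drawn rings show.

The fork lies in how the ends pair up. Each path makes two new bonds, but with swapped partners. The substituted carbon at substituted nitrogen path is drawn as `CS(=O)(=O)[N:5]=[N+:9]=[N-:2].COC(=O)[CH:7]=[CH2:6]>>COC(=O)[C@H:7]1[N:5](S(C)(=O)=O)[N:9]=[N:2][CH2:6]1`. Here N5-C7 forms and N2-C6 forms, and the product `COC(=O)[C@@H]1CN=NN1S(C)(=O)=O` has the sulfonyl-bearing nitrogen bonded directly to the ester-bearing carbon. The substituted carbon at terminal nitrogen path is drawn as `CS(=O)(=O)[N:5]=[N+:9]=[N-:2].COC(=O)[CH:7]=[CH2:6]>>COC(=O)[C@H:7]1[N:2]=[N:9][N:5](S(C)(=O)=O)[CH2:6]1`. Here N5-C6 forms and N2-C7 forms, and the product `COC(=O)[C@@H:7]1[CH2:6][N:5](S(C)(=O)=O)[N:9]=[N:2]1` has the ester-bearing carbon bonded to N2 and the sulfonyl-bearing nitrogen bonded to the methylene carbon.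

Open questions for me: how high is each barrier? Which pairing has the lower one, and by how much? Where along the path does each transition state stand? Do the charges on N5, C6 and C7 differ between the two pairings? How do the two products compare in energy?

Transition states next. In the calculation, each one has the reacting atoms in a ring of five atoms, and each is s-cis at the carbonyl group on C7. A note on conventions for everything below: the charges are IAO charges and the bond orders are of Wiberg's kind, in the IAO basis, at B3LYP-D3(BJ)/def2-SVP. Where do the two saddle points stand along their paths? The transition state is early in both paths. And how do the forming bonds compare from one path to the other? The two paths are about the same in the mean share of their change in bond order that the two forming bonds have made, the charge on N2 and the synchronicity, all at the transition state.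

Now the heights. Unless something else is named, an energy here is an electronic energy at ωB97M-V/def2-TZVP on geometries from B3LYP-D3(BJ)/def2-SVP in the gas phase and a barrier is counted from the separated molecules. With the two transition states set side by side, from the substituted carbon at substituted nitrogen path to the substituted carbon at terminal nitrogen path the barrier in electronic energy above the separated molecules at ωB97M-V/def2-TZVP//B3LYP-D3(BJ)/def2-SVP in the gas phase goes down by 1.4 kcal/mol, from 17.0 kcal/mol to 15.6 kcal/mol. On that count, the substituted carbon at terminal nitrogen path is favoured over the substituted carbon at substituted nitrogen path, of the paths computed.

What sets the two transition states apart? N5 carries the sulfonyl group and takes a new bond in both paths, to C7 in one and to C6 in the other. The next thing to compare is its charge. The charge on N5 at the transition state of the substituted carbon at terminal nitrogen path, -0.41 e, is more positive than that at the transition state of the substituted carbon at substituted nitrogen path, -0.44 e. The alkene carbons swap partners between the paths, so their charges are worth writing down as well. For these two atoms the calculation has a charge of -0.14 e on C7 at the transition state of the substituted carbon at substituted nitrogen path and a charge of -0.25 e on C6. The swapped pairing comes to a charge of -0.20 e on C6 at the transition state of the substituted carbon at terminal nitrogen path and a charge of -0.22 e on C7.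

Then the products. The two rings are isomers with the same atoms, the sulfonyl-bearing nitrogen sitting next to the ester-bearing carbon in one ring and next to the methylene carbon in the other. How do they compare? The reaction energy in electronic energy between the separate, relaxed molecules of the two sides at ωB97M-V/def2-TZVP//B3LYP-D3(BJ)/def2-SVP in the gas phase on the substituted carbon at substituted nitrogen path, -28.9 kcal/mol, is lower than that on the substituted carbon at terminal nitrogen path, -26.6 kcal/mol.

Last, the barrier pair once more: the barrier in electronic energy above the separated molecules at B3LYP-D3(BJ)/def2-SVP in the gas phase on the substituted carbon at substituted nitrogen path, 8.6 kcal/mol, and that on the substituted carbon at terminal nitrogen path, 8.3 kcal/mol, are about the same.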